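Notes to myself on one step, structures first: `C[C:5]1(C)[CH:4]=[C:6](Cl)[CH:2]=[CH:9][S:1]1>>C[C:5](C)=[CH:4]/[C:6](Cl)=[CH:2]\[CH:9]=[S:1]`. The first thing the forecaster thought about was the saturated ring carbon with its two methyl groups. It reasoned that a bond to such a tertiary carbon would be the weakest kind of carbon-sulfur bond in the ring.

The reactant is a six-membered ring holding one sulfur. Walking round it: S1 is bonded to C9, C9 is double-bonded to C2, C2 is bonded to C6, C6 carries the chlorine and is double-bonded to C4, C4 is bonded to C5, and C5 carries the two methyl groups and closes back to S1. The product is an open chain that runs from the two methyl groups on C5 through C4, C6, C2 and C9 to a terminal sulfur. S1-C5 breaks. S1-C9, C5-C4 and C6-C2 each rise to a double bond, and C4-C6 and C2-C9 each drop to a single bond.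

As drawn, from left to right, this step is a six-electron ring opening of a 2H-thiopyran, in which the bond from sulfur to the saturated ring carbon breaks, to an open-chain thiocarbonyl compound with a cis middle double bond.

The forecaster expected the new C5-C4 double bond to be trisubstituted, and it thought that this would lower the barrier against an unsubstituted ring. The forecaster reasoned that the chlorine on C6 was remote from the breaking bond, and it expected little change in the barrier from that group. The forecaster assumed that an unsubstituted opening would be costly, and it allowed some relief from the two methyl groups. For the length, the forecaster reasoned that a long, soft carbon-sulfur bond could stretch a great deal before much energy was spent. It judged the stretch of S1-C5 from a normal carbon-sulfur single bond. The forecaster argued that the new carbon-sulfur double bond would be a poor replacement for the lost single bond, and it expected the opening to cost energy. It judged that the concerted nature of the step would keep the transition state central.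

Now the calculation. The path has a single stage. The saddle point on it carries a single imaginary frequency of 248i cm-1. By bond order is meant the Wiberg bond order in the IAO basis, by charge the IAO charge, at B3LYP-D3(BJ)/def2-SVP. The optimised structures give S1-C5 at 1.87 Å at the reactant end of the path and S1-C5 at 2.62 Å at the transition state. The forecast of 2.42 Å for S1-C5 came out 0.20 Å too short.

Charges on the two atoms of the breaking bond come next. The opening starts from 0.17 e on S1 at the reactant end of the path and 0.00 e on C5. It arrives at -0.06 e on S1 at the transition state and 0.13 e on C5.

The breaking bond and its neighbours are what to look at now. The saddle structure has S1-C5 with a bond order of 0.29. S1-C5 stands at 72% of its change in bond order. The saddle structure also has S1-C9 with a bond order of 1.55, C5-C4 with a bond order of 1.45 and C6-C2 with a bond order of 1.40. Then come C4-C6 with a bond order of 1.34 and C2-C9 with a bond order of 1.37. The blind forecast that the transition state would be central does not hold: the transition state is late.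

Energy comes last. Unless something else is named, barriers are counted from the minimum at the reactant end of the path and given in enthalpy, in the gas phase, at ωB97M-V/def2-TZVP//B3LYP-D3(BJ)/def2-SVP. The opening comes with a reaction energy of 21.7 kcal/mol between the minima at the two ends of the path, in enthalpy at ωB97M-V/def2-TZVP//B3LYP-D3(BJ)/def2-SVP in the gas phase.

Now the medium. At B3LYP-D3(BJ)/def2-SVP, in electronic energy, the SMD (solvation model based on density) continuum model of acetonitrile in place of the gas phase moves the barrier, counted from the reactant at its lowest located minimum, by 0.3 kcal/mol: the two values count as about the same. At B3LYP-D3(BJ)/def2-SVP, in electronic energy, the SMD (solvation model based on density) continuum model of toluene in place of the gas phase moves the barrier, counted from the reactant at its lowest located minimum, by 0.3 kcal/mol: the two values count as about the same.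

Then the functionals. Level after level on the same structures (the saddle point and the minima on both sides, from B3LYP-D3(BJ)/def2-SVP), the barrier in enthalpy above the minimum at the reactant end of the path in the gas phase reads 19.4 kcal/mol at B3LYP-D3(BJ)/def2-SVP, 26.6 kcal/mol at M06-2X/def2-TZVP, 24.5 kcal/mol at PBE0-D3(BJ)/def2-TZVP, 25.4 kcal/mol at ωB97X-D/6-311+G(d,p) and 28.0 kcal/mol at ωB97M-V/def2-TZVP. The blind forecast of 29.0 kcal/mol for the barrier in enthalpy above the minimum at the reactant end of the path at ωB97M-V/def2-TZVP//B3LYP-D3(BJ)/def2-SVP in the gas phase came out 1.0 kcal/mol too high, which counts as a hit.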